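How high is the barrier for this copper hydride step? Let us answer from the drawing, and the drawing comes first: `[CuH:1]<-1<-2(<-[P:4](C)(CCC[P]2(C)C)C)<-[CH:3](=[CH2:5]1)CN1/C(=N/N=C2/[C@@]3(C)C([C@@H](C2)CC3)(C)C)SCC1=O>>[Cu:1]<-1([C@@H:3]([CH3:5])CN2C(CS/C2=N\N=C2\[C@@]3(C)C(C)([C@H](CC3)C2)C)=O)<-[P:4](C)(CCC[P]1(C)C)C`. Arrows mark atoms through which ligands lend electrons to the metal, and neighbouring carbons with arrows are held side-on as one unit. The origin of both energies and geometries is OrbMol v2 (a neural network potential); OrbMol v2 aims to copy ωB97M-V/def2-TZVPD, and a small network taught at that level on similar steps corrected both geometries and energies. In the starting complex Cu1 carries bis(dimethylphosphino)propane, held through P4 and its partner phosphorus. Cu1 also carries H1 and holds C3 and C5 of an alkene side-on. C5 is the bare methylene end of that alkene. C3 carries a methylene group leading to a five-membered lactam ring with sulfur, and that ring bears an azine link to a bridged bicyclic carbon ring system. What happens here is the shift of a hydride from copper to the end carbon of a bound alkene. As the drawing has it, C5-H1 forms while Cu1-H1 and Cu1-C5 break. In the end form Cu1 sits on C3, and C5 is a methyl group.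

Now the open questions. Which end of the alkene takes the hydride? The drawing set the direction of addition, the calculation did not choose it, and the direction with Cu1 on C5 is not covered here. Does the hydride go to some other group first? Whether the hydride would take another group of the molecule first was not examined. And which spin state applies? All three points were treated as singlets.

Now the shape at the three points, beginning with the bonds around H1. Cu1-H1 is 1.58 Å before the step and 1.60 Å at the saddle. C5-H1 passes from 1.68 Å in the transition state to 1.09 Å after the step. Cu1-C5 is 2.18 Å before the step, 2.09 Å in the transition state and 2.95 Å after the step. The carbon chain and the metal tell the rest. C3-C5 measures 1.42 Å at the transition state, against 1.36 Å before the step and 1.53 Å after the step. Cu1-C3 is 2.00 Å after the step. At the saddle point Cu1-P4 is 2.25 Å, after the step 2.28 Å.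

Counting starts at the starting form, in gas-phase electronic energy. The hydride meets a climb of 11.4 kcal/mol to the saddle point. One starting conformer lies behind the barrier. The end lies 13.3 kcal/mol below the start, and this step carries a return barrier of 24.7 kcal/mol. Electronic energies contain no zero-point energy, and a hydrogen moves in this step. Only this one step of the cycle was calculated.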